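`F[C:8]F.C[C:9](C1CC1)=[CH2:1]`

The single change between the two structures is the group on C9: the alkene `C[C:9](C1CC1)=[CH2:1]` carries a cyclopropyl group there, and the alkene `C[C:9](Cl)=[CH2:1]` carries a chlorine atom. Everything else stays as drawn: a methyl group on C9, a methylene end at C1, and the same partner, `F[C:8]F`, whose carbon is C8. The reaction of the cyclopropyl member is drawn as `F[C:8]F.C[C:9](C1CC1)=[CH2:1]>>C[C@:9]1(C2CC2)[C:8](F)(F)[CH2:1]1`, and that of the chloro member as `F[C:8]F.C[C:9](Cl)=[CH2:1]>>C[C@@:9]1(Cl)[C:8](F)(F)[CH2:1]1`. In both, two bonds form, C8-C1 and C8-C9, and C1-C9 drops to a single bond. The varied group stands directly on an atom that gains a bond, C9. C1, the other alkene carbon, is its neighbour and carries two hydrogens.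

This leaves several questions open. What does replacing the chlorine atom with the cyclopropyl group do to the barrier? How long are the two new bonds at the transition state in each member, and does C8-C9, the bond at the varied atom, respond to the change? What charge do C9 and C8 carry there? Where does each step end?

For all the energies that come next, the level is ωB97M-V/def2-TZVP//B3LYP-D3(BJ)/def2-SVP in the gas phase and the energies are given in electronic energy, unless something else is named; a barrier is counted from the separated molecules. From the chloro member to the cyclopropyl member the barrier in electronic energy above the separated molecules at ωB97M-V/def2-TZVP//B3LYP-D3(BJ)/def2-SVP in the gas phase goes down by 2.9 kcal/mol, from 7.8 kcal/mol to 4.9 kcal/mol.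

The transition states are the place to look next. The change sits on C9, and the bond to ask about is C8-C9, with C8-C1 beside it. C8-C9 at the transition state of the chloro member, 2.60 Å, is longer than C8-C1, 1.98 Å. For the cyclopropyl member, C8-C1 at the transition state of the cyclopropyl member, 2.01 Å, is shorter than C8-C9, 2.61 Å. Set side by side, the two members are about the same in the C8-C1 distance, the C8-C9 distance and the charge on C1, all at the transition state.

The reacting carbons have more to show. By bond order is meant the Wiberg bond order in the IAO basis, by charge the IAO charge, at B3LYP-D3(BJ)/def2-SVP. At the varied atom itself, the charge on C9 at the transition state of the cyclopropyl member, 0.07 e, is more positive than that at the transition state of the chloro member, 0.03 e. At C8, the carbon of the partner, the charge on C8 at the transition state of the chloro member, 0.31 e, is more positive than that at the transition state of the cyclopropyl member, 0.28 e. As for the position on the path, the transition state is early in both members.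

From the transition state each path runs on to the drawn product, and the reaction energy in electronic energy between the separate, relaxed molecules of the two sides at ωB97M-V/def2-TZVP//B3LYP-D3(BJ)/def2-SVP in the gas phase for the chloro member, -46.0 kcal/mol, is higher than that for the cyclopropyl member, -49.9 kcal/mol. The reader can set one further comparison of the two barriers beside the first: the barrier in electronic energy above the separated molecules at B3LYP-D3(BJ)/def2-SVP in the gas phase for the cyclopropyl member, -2.7 kcal/mol, is lower than that for the chloro member, 0.1 kcal/mol.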